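What could the forecaster see, and what could it not? It could see the structures and the bonds that change, and it could see no number of the calculation. The step as drawn is `[O-:6][C@@]([NH+:9]1CCCC1)(OCC(F)(F)F)[C@@H]1CC2(CN1C(=O)[C@H](C)CS)SCCS2.c1cc[c:5](=[O:10])[nH:2]c1>>S1C2(CN(C([C@H](C)CS)=O)[C@@H](C2)[C@@]([N:9]2CCCC2)([OH:6])OCC(F)(F)F)SCC1.c1c[c:5]([OH:10])[n:2]cc1`.

What happens here is a proton relay via 2-pyridone that turns a zwitterionic tetrahedral adduct into the neutral one.

Which atoms take part? In the substrate one carbon bears O6, N9 and the oxygen of the trifluoroethoxy group. O6 carries the formal negative charge, and N9 carries the formal positive charge and H9. In the pyridone H2 stands on N2, and O10 is double-bonded to C5. Between the two sides O6-H2 and H9-O10 form, while N9-H9 and N2-H2 break. Only protons change partners, so no bond between heavy atoms forms or breaks.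

What did the forecaster make of this? The forecaster reasoned that charge separated across one carbon would be very costly in the gas phase. It expected neutralising that charge to be strongly downhill, even after paying for the tautomer change of the pyridone. The forecaster pictured a shallow well at the reactant side, with both protons stretched toward their acceptors. It concluded that the barrier should be small.

What should the transition state look like? The forecaster expected an early transition state for so downhill a step. It reasoned that the transfer of H2 to O6 should be the more advanced of the two, since the alkoxide would be the driving base. It expected O6-H2 to be long but clearly bonding. It thought N9-H9 should be stretched only slightly, since H9 should not yet have left N9.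

How high is the barrier in the calculation? The origin of structures and energies is OrbMol v2, a neural network potential. The zero is the minimum on the reactant side, in gas-phase electronic energy; at the start of the path the molecules lie together as one complex. This step has a 5.8 kcal/mol barrier. The blind forecast of 2.5 kcal/mol for the barrier was 3.3 kcal/mol too low. A single arrangement and conformer of the partners was followed, and a lower one is not ruled out.

What energy separates the two sides? For the whole step the computation gives a reaction energy that comes to 0.4 kcal/mol between the minima at either end, the products lying together as one complex. At this level and between these complexes, the guess of a strongly downhill step did not hold.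

Where does H2 stand at the saddle point? For the bond to N2 the optimised structures show N2-H2 of length 1.05 Å at the start of the path and an N2-H2 distance of 1.39 Å in the transition state. On the side of O6 the computed geometry has O6-H2 measuring 1.12 Å at the transition state. The guess of 1.30 Å for O6-H2 was 0.18 Å too long. The finished bond comes to an O6-H2 distance of 1.00 Å at the end of the path.

How far have the bonds changed there? The Wiberg bond orders stem from GFN2-xTB. For the two bonds that form, the computation yields a bond order of 0.55 for O6-H2 in the transition structure and a bond order of 0.23 for H9-O10. For the two that break, it has a bond order of 0.66 for N9-H9 and a bond order of 0.32 for N2-H2. Beside these stands a bond order of 1.39 for O10-C5.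

Where does H9 stand? On the side of O10 the computed geometries have H9-O10 measuring 1.44 Å at the saddle point and an H9-O10 distance of 1.00 Å at the end of the path. H9-O10 at the saddle point, 1.44 Å, is longer than O6-H2, 1.12 Å. For the bond to N9 the optimised structures give N9-H9 measuring 1.04 Å at the path's reactant end and an N9-H9 distance of 1.11 Å at the saddle point. The guess of 1.12 Å for N9-H9 came out 0.01 Å too long. The potential mimics ωB97M-V with def2-TZVPD. The energy of the saddle point was lowered by three tenths of a kcal/mol, to agree with DFT on steps of this kind. Zero-point energy is left out of the electronic energies, and a hydrogen moves in this step.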